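`CN(C)[C:4](=[S:6])[O:2][CH2:9]/[CH:5]=[CH:7]/c1cccc(Cl)c1`

The bonds that have to change are S6-C7, which forms, and O2-C9, which breaks, in `CN(C)[C:4](=[S:6])[O:2][CH2:9]/[CH:5]=[CH:7]/c1cccc(Cl)c1>>CN(C)[C:4]([S:6][C@@H:7](c1cccc(Cl)c1)[CH:5]=[CH2:9])=[O:2]`. As drawn, from left to right, this step is a [3,3] rearrangement of an O-allylic thiono compound to the S-allylic thiolo compound, drawn as one step.

The drawing gives the surroundings of both bonds. O2 links C4 to the methylene carbon C9, and C4 also carries S6, by a double bond, and a dimethylamino group. C9 is attached to C5, and C5 is double-bonded to C7, which bears a meta-chlorophenyl ring. In the product, C4-O2 rises to a double bond and S6-C4 drops to a single bond. C9-C5 rises to a double bond and C5-C7 drops to a single bond. The dimethylamino group stays on C4, the aryl ring stays on C7, and C7 is drawn as a stereocentre.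

Three matters stay open from the drawing alone. Does the path pass through one stage or several? Which of the two bonds has moved further by the saddle point? And how high is the climb?

The charges are IAO charges and the bond orders are of Wiberg's kind, in the IAO basis, at B3LYP-D3(BJ)/def2-SVP. In the calculation, the six reacting atoms S6, C4, O2, C9, C5 and C7 form a ring at the saddle point, lying roughly as in the chair form of cyclohexane. The path has a single stage, and the saddle point is central.

The breaking bond starts from O2-C9 at 1.44 Å at the reactant end of the path. The saddle point itself has S6-C7 at 2.64 Å and O2-C9 at 1.94 Å at the transition state, and the product end has S6-C7 at 1.86 Å at the product end of the path. The bond orders at the saddle point are an S6-C7 bond order of 0.26 at the transition state and an O2-C9 bond order of 0.39. How far has each bond come? S6-C7 has made 27% of its change in bond order, and O2-C9 has made 57% of its change in bond order. As for the sequence, along the path S6-C7 lags behind O2-C9, with a synchronicity of 0.65 at the transition state.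

What happens to the charge on the two atoms at the ends of these bonds, O2 and S6? For the oxygen, the calculation has O2 with a charge of -0.33 e at the reactant end of the path and O2 with a charge of -0.45 e at the transition state. For the sulfur, it has S6 with a charge of -0.31 e at the reactant end of the path and S6 with a charge of -0.25 e at the transition state.

The energies remain. Here the level is ωB97M-V/def2-TZVP//B3LYP-D3(BJ)/def2-SVP in the gas phase, energies are told in electronic energy with zero-point energy and a barrier is measured from the minimum at the reactant end of the path, save where something else is named. The climb comes out as a barrier of 30.8 kcal/mol at ωB97M-V/def2-TZVP//B3LYP-D3(BJ)/def2-SVP in the gas phase, in electronic energy with zero-point energy, above the minimum at the reactant end of the path. The step ends with a reaction energy of -9.7 kcal/mol at ωB97M-V/def2-TZVP//B3LYP-D3(BJ)/def2-SVP in the gas phase, in electronic energy with zero-point energy, between the minima at the two ends of the path.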